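Which bonds have to be made and broken in the step `C[C:8](Cl)=[C:1]=O.CCC[CH:6]=[O:9]>>CCC[C@@H:6]1[C@@:8](C)(Cl)[C:1](=O)[O:9]1`, and what stands at the reacting atoms on each side? As drawn, from left to right, this step is a [2+2] cycloaddition of a ketene with a carbonyl compound to a beta-lactone.

Two new bonds have to be made, C8-C6 and C1-O9. C8-C1 drops to a single bond, and C6-O9 drops to a single bond; no atom leaves either molecule. The left side holds two molecules. One is the ketene `C[C:8](Cl)=[C:1]=O`: C8 carries a chlorine atom and a methyl group and is doubly bonded to C1, and C1 is in turn doubly bonded to a terminal oxygen atom. The other is butanal, `CCC[CH:6]=[O:9]`: C6 is its aldehyde carbon, carrying one hydrogen atom and a propyl chain and doubly bonded to O9. The right side holds one molecule, the beta-lactone `CCC[C@H:6]1[O:9][C:1](=O)[C@:8]1(C)Cl`. Its ring has four members, three carbons and one oxygen. In this product C8 has four single bonds, to chlorine, the methyl group, C1 and C6. C6 has its hydrogen atom, its propyl chain, O9 and C8 as neighbours. C1 is the carbonyl carbon of the lactone, bonded to O9, and O9 is the ring oxygen. C6 and C8 are both stereocentres, each drawn with a defined configuration.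

All energies are electronic energies in the gas phase; each reaction energy is taken between the separate, relaxed molecules of the two sides; the geometries come from B3LYP-D3(BJ)/def2-SVP and stay the same at both levels. This step's reaction energy reads -37.9 kcal/mol at B3LYP-D3(BJ)/def2-SVP and -32.2 kcal/mol at B3LYP-D3(BJ)/def2-TZVP, a shift of +5.7 kcal/mol. Over 383 counted steps of this class, the median shift is +6.3 kcal/mol, with eight of ten between +5.4 kcal/mol and +7.4 kcal/mol; this step, one of those counted, lies inside that span. Given a further step of the class, add 6.3 kcal/mol to its reaction energy at B3LYP-D3(BJ)/def2-SVP to estimate the one at B3LYP-D3(BJ)/def2-TZVP, give or take 1.1 kcal/mol, that span's farthest reach from its median; it is the shift's spread that the margin measures: how near either level comes to the true value is another matter. On this step: -37.9 kcal/mol plus 6.3 kcal/mol gives -31.6 kcal/mol; at B3LYP-D3(BJ)/def2-TZVP the calculation gives -32.2 kcal/mol; the difference, 0.6 kcal/mol, is inside the margin. This step's reaction energy is better taken from ωB97M-V/def2-TZVP, which on the same geometries gives -39.4 kcal/mol.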